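Which bonds have to be made and broken in `C[S@@:1]([CH2:3][CH3:2])=[N:7]S(=O)(=O)c1ccccc1Cl>>[CH2:2]=[CH2:3].C[S:1][NH:7]S(=O)(=O)c1ccccc1Cl`, and what barrier does the step have?

H2-N7 has to form, while H2-C2 and C3-S1 have to break. The step drawn here, read from left to right, is a syn elimination of a sulfilimine over five centres, the nitrogen taking the beta hydrogen, giving an alkene and a sulfenamide.

In the reactant, three groups stand on S1: a methyl group, an ethyl group and N7, which is joined to S1 by a double bond. The drawing also gives S1 a defined configuration. The ethyl group is bound to S1 through its methylene carbon C3. Its terminal carbon C2 carries three hydrogens, and one of these is H2. N7 bears no hydrogen in the reactant. Its one further substituent is a sulfonyl group, whose sulfur carries two oxygens and a benzene ring. That ring has a chlorine on the carbon adjacent to the one bound to the sulfonyl sulfur. The reacting atoms lie along the chain H2, C2, C3, S1, N7, with H2 at one end of it and N7 at the other.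

The products are two separate molecules. C2-C3 rises to a double bond in ethene, whose two carbons are methylene ends. In the other product, S1 bears the methyl group and a single bond to N7, and N7 bears the former H2, S1 and the sulfonyl group.

The two barriers told here count from the reactant at its lowest located minimum; in this class one molecule passes through the saddle point; all at B3LYP-D3(BJ)/def2-SVP in the gas phase, the geometries and harmonic frequencies too. To the electronic barrier is added the change in zero-point energy, the energy that a molecule's vibrations keep even at absolute zero. A correction of -3.9 kcal/mol leads from this step's barrier of 25.0 kcal/mol in electronic energy to 21.1 kcal/mol with zero-point energy. In the 95 steps counted for this class the median correction is -3.7 kcal/mol, four in five from -3.9 kcal/mol to -3.5 kcal/mol; this step's correction lies at the lower end of that range. Once 3.7 kcal/mol was taken off, the electronic barrier came within the margin, 0.2 kcal/mol, of the barrier with zero-point energy in at least four of five counted steps; estimate a further step likewise. The rule's answer for this step is 21.3 kcal/mol, the calculated barrier 21.1 kcal/mol; they part by 0.2 kcal/mol: inside the margin. This step's electronic barrier is better taken from ωB97M-V/def2-TZVP, which on the same geometries gives 35.6 kcal/mol.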